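In `CNC(=O)[C@H:6]([CH3:1])[N+:8](C)(C)[O-:4]>>CNC(=O)[CH:6]=[CH2:1].C[N:8](C)[OH:4]`, the reacting carbon C6 carries one hydrogen, the methylamide carbonyl group, the methyl carbon C1 and the positively charged nitrogen N8. Besides C6, N8 bears two methyl groups and the negatively charged oxygen O4; the two formal charges sit on adjacent atoms and leave the molecule neutral overall. The methyl carbon C1, bonded to C6, bears three hydrogens, among them H1. As drawn, from left to right, this step is a Cope elimination. One molecule gives two in this step. The H1-O4 bond forms, while H1-C1 breaks and C6-N8 breaks. C1-C6 rises to a double bond. One product, `[CH2:1]=[CH:6]C(=O)NC`, has this new double bond, with C1 as a terminal methylene carbon and C6 holding one hydrogen and the carbonyl group. The other, `C[N:8](C)[OH:4]`, is a neutral hydroxylamine in which O4 now bears the former H1 and N8 carries its two methyl groups and O4. Counted from the reactant at its lowest located minimum: electronic energies, gas phase, geometries from B3LYP-D3(BJ)/def2-SVP throughout. The barrier of this step: 31.7 kcal/mol at M06-2X/def2-TZVP; 31.6 kcal/mol at ωB97M-V/def2-TZVP; the move, -0.1 kcal/mol. That move has a median of -0.7 kcal/mol in its class (58 steps computed alike) and runs from -1.0 kcal/mol to 0.0 kcal/mol in eight of ten: this step lies inside that span. What carries over to a next step computed alike is the barrier at M06-2X/def2-TZVP plus the class's median, with an allowance of 0.7 kcal/mol, as an estimate of the barrier at ωB97M-V/def2-TZVP: the sum lay that near in eight of ten or more of the steps counted. If nothing is added, this step's barrier at M06-2X/def2-TZVP is 0.1 kcal/mol off the one at ωB97M-V/def2-TZVP; adding the median gives 31.0 kcal/mol and leaves 0.6 kcal/mol: within the allowance; for this one step adding the median widens the miss. This step is itself among the 58 steps counted.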